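We begin at the reactant end of the path, before any bond has started to change. The step as drawn is `CC(=O)C[C@:1]1([N:7](C)C)[N:2]=[N:6]1>>CC(=O)C[C:1][N:7](C)C.[N:2]#[N:6]`. As drawn, from left to right, this step is a loss of dinitrogen from a diazirine to a carbene.

The reactant is one molecule built around a three-membered ring of one carbon and two nitrogens: C1, N2 and N6. Within this ring C1 is joined to each nitrogen by a single bond, and N2-N6 is drawn as a double bond. C1 has four neighbours in the reactant: N2, N6, N7 and a methylene carbon. N7 is the nitrogen of a dimethylamino group, so this reacting carbon bears a nitrogen outside the ring as well as the two within it. The methylene carbon links C1 to a carbonyl carbon, which also carries a methyl group. The ketone group therefore stands one atom away from C1, with the methylene group between them, and it is no part of the ring. N2 and N6 carry no substituent: each is bonded to C1 and to the other ring nitrogen, and nothing in the drawing distinguishes one from the other.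

On the product side stand two molecules. One is dinitrogen, made of N2 and N6 alone. The other is the carbene, in which C1 has two neighbours, N7 and the methylene carbon. Every carbon of the reactant ends up in the carbene, along with the oxygen and N7; the two ring nitrogens are the atoms that leave.

Two bonds break, C1-N2 and C1-N6. The drawing shows no new bond between atoms that were apart in the reactant. N2-N6 rises to a triple bond. C1-N7 is drawn as a single bond on both sides, and so is the bond from C1 to the methylene carbon. The ketone group, the methylene group and the two methyl groups on N7 stand unchanged in the carbene as drawn. No atom carries a formal charge on either side. The drawings fix the two ends of the path and nothing between them.

How far a bond has come means the share that it has made of its change in Wiberg bond order between the path's two ends; energies are electronic, at B3LYP-D3(BJ)/def2-SVP, in the gas phase, counted from the minimum at the reactant end of the path. The step has a barrier of 16.5 kcal/mol and a reaction energy of -18.5 kcal/mol. At the saddle point C1-N2 measures 1.64 Å (bond order 0.77) and C1-N6 measures 1.96 Å (bond order 0.53). 30%: so far, on the mean, the two breaking bonds have come at the saddle point; over 54 steps of the class, computed alike, the median is 37%, and the middle eight tenths run from 31% to 42%: this step lies at the lower edge of that span, within a point of its end. Cut in two at their median reaction energy, +2.2 kcal/mol, these steps part so: the half with the lower reaction energies has its saddle points at a median of 35%, the other half at 41%: in this class the bonds have come less far at the saddle points of the steps with the lower reaction energies; this step is of the half with the lower reaction energies. Three classes computed alike, in the order of their median reaction energies, each with that median and with the median of how far the bonds have come at its saddle points: 156 steps of the kind a 1,3-dipolar cycloaddition of a nitrile imine to an alkyne: -108.0 kcal/mol, 15%; 32 steps of the kind a 1,3-dipolar cycloaddition of a nitrone to a thiocarbonyl group: -15.2 kcal/mol, 34%; this step's own class, 54 steps: +2.2 kcal/mol, 37%. In this step's class the bonds have come within 6 points of the class's median in eight of ten or more of the steps: so much to allow for on a next step of the class; less far the lower that next step's reaction energy. At the more reliable ωB97M-V/def2-TZVP the median reaction energy for this step's class would be about -3 kcal/mol in place of +2.2 kcal/mol, so over half of the steps counted for it are downhill, not uphill.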